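The reactant `[H]/N=[CH:8]\[CH:6](C=C)[NH:3][O:5]C` carries its reacting atoms in a short chain. C6 is a saturated carbon bearing three groups: a vinyl group, the imine carbon C8, and the amine nitrogen N3. N3 has one hydrogen and is bonded to O5, the oxygen of a methoxy group. C8 is doubly bonded to an imine nitrogen that stays on it throughout.

What must happen to reach `[H]/[N:3]=[CH:6]\C=C` and `[H]/N=[CH:8]\[O:5]C`? The bond C8-O5 forms, C8-C6 breaks and O5-N3 breaks, while C6-N3 rises to a double bond. The methoxy oxygen moves from nitrogen to the imine carbon, and the molecule splits in two. The reacting atoms C8, C6, N3 and O5 form a ring of four atoms at the transition state.

What would one expect from the structures alone? The forecaster reasoned that the nitrogen-oxygen bond is the weakest of those involved, so it should lengthen before the carbon-carbon bond gives way. The forecaster pictured oxygen bridging toward C8 while C8-C6 was still intact, and it reasoned that the cleavage of C8-C6 would come as the new carbon-oxygen bond consolidated. The passage should then run in two stages through one transition state. The forecaster judged that this transition state would be central, since one breaking bond was thought to be strong and the other weak. On the height, the forecaster argued that a four-centre shift would have poor orbital alignment and would have to stretch a strong carbon-carbon bond, and it thought that the fragile nitrogen-oxygen bond would moderate the cost.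

Two conventions are needed to follow the path: bond orders are Wiberg bond orders in the IAO basis, and what follows is electronic energy at B3LYP-D3(BJ)/def2-SVP in the gas phase wherever nothing else is named, with each barrier counted from the minimum at the reactant end of the path.

Where do the three bonds of the ring stand on the way up? In the calculation, 26% into the stretch of the path in which the bonds change, the electronic energy at B3LYP-D3(BJ)/def2-SVP in the gas phase stands at 42.1 kcal/mol above the minimum at the reactant end of the path; C8-O5 is 1.95 Å long (bond order 0.21), C8-C6 is 1.73 Å long (0.79), O5-N3 is 1.68 Å long (0.83).

How high is the top? The path passes over a barrier of 56.2 kcal/mol in electronic energy above the minimum at the reactant end of the path at B3LYP-D3(BJ)/def2-SVP in the gas phase. A single-point energy on the same geometries yields a barrier of 64.3 kcal/mol in electronic energy above the minimum at the reactant end of the path at ωB97M-V/def2-TZVP//B3LYP-D3(BJ)/def2-SVP in the gas phase. As to the height, the blind forecast of 36.0 kcal/mol for the barrier in electronic energy above the minimum at the reactant end of the path at B3LYP-D3(BJ)/def2-SVP in the gas phase was 20.2 kcal/mol too low.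

Where along the path does that top lie? The transition state lies at 48% of the stretch of the path in which the bonds change. The blind forecast that the transition state would be central holds: judged by how far the bond changes have come, the transition state is central.

The next thing to look at is the same three bonds on the descent, with oxygen now close to C8. There, 75% into the stretch of the path in which the bonds change, the electronic energy at B3LYP-D3(BJ)/def2-SVP in the gas phase stands at 32.2 kcal/mol above the minimum at the reactant end of the path; C8-O5 is 1.61 Å long (bond order 0.78), C8-C6 is 2.16 Å long (0.14), O5-N3 is 2.01 Å long (0.12).

Which of the two breaking bonds goes when? C8-C6 reaches half of its change at 49% of the stretch of the path in which the bonds change, and O5-N3 reaches half of its change at 50% of that stretch. On the sequence: the blind forecast that O5-N3 would change before C8-C6 along the path does not hold: along the path C8-C6 and O5-N3 change together.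

What remains is the number of stages in the passage. The forecast that the path would run in two stages does not hold: the path has a single stage.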